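`O=C(C(C)C)N(c1ccc(c(S(=O)(NC(=O)Nc2nccc(n2)OC)=O)[c:7]1)Cl)C[CH:6]=[CH2:8]`

The bonds to name are C6-C7 and C8-C6, in the reaction `O=C(C(C)C)N(c1ccc(c(S(=O)(NC(=O)Nc2nccc(n2)OC)=O)[c:7]1)Cl)C[CH:6]=[CH2:8]>>[c:7]12c(N(C[C@H:6]1[CH2:8])C(=O)C(C)C)ccc(c2S(=O)(NC(=O)Nc1nc(ccn1)OC)=O)Cl`. C6-C7 is the new bond, and C8-C6 drops to a single bond. As drawn, the step is an attack of an aryl radical on an allyl group that closes a five-membered ring.

Which groups surround the reacting atoms? C7 is the ring carbon that bears the unpaired electron in the reactant. One of its neighbours carries the amide nitrogen, and the other carries the sulfonyl group. That nitrogen also holds the acyl group and the allyl group, whose inner carbon is C6 and whose terminal methylene carbon is C8. So C7 and C6 belong to one molecule, linked through the nitrogen and the methylene group next to C6. In the product, C6 is a member of the new ring and bears C8, which now carries the unpaired electron.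

How close are C6 and C7 at the transition state, and what has become of C8-C6 there? The computation finds a C6-C7 distance of 2.41 Å at the saddle and C8-C6 at 1.34 Å at the transition state.

What do the two sides of the step look like for comparison? The optimised structures have C8-C6 at 1.32 Å at the path's start and C8-C6 at 1.49 Å in the path's last minimum. The new bond appears as C6-C7 at 1.52 Å at the product end of the path.

How high is the barrier to this closure? For the energies, counting starts at the path's first minimum, in gas-phase electronic energy. The origin of both geometries and energies is a neural network potential, OrbMol v2. The computation yields a 2.1 kcal/mol barrier. The barrier is that of one starting conformer.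

What separates the reactant from the product in energy? The closure comes out with a -37.5 kcal/mol reaction energy between the two end minima. The potential was built to copy ωB97M-V/def2-TZVPD.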